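Student: How close can someone come to the barrier and the transition state of this hydrogen exchange with only the drawn structures to go on?

Start with what the forecaster could see, and what not. It had the drawn molecules, the list of bonds that change, the level and the medium; it had no energy, no length and no bond order from the calculation. The reaction is `[H]/[N:8]=[CH:5]\N.C=C(C)[CH2:7][NH2:4]>>[H]/[N:4]=[CH:7]/C(=C)C.N[CH2:5][NH2:8]`. For the names, partner A is `C=C(C)[CH2:7][NH2:4]`, which bears C7, N4, H4 and H7, and partner B is `[H]/[N:8]=[CH:5]\N`, which bears C5 and N8. Two hydrogen atoms change owners. H7-C7 breaks and C5-H7 forms, so one hydrogen passes from carbon to carbon. H4-N4 breaks and N8-H4 forms, so the other hydrogen passes from nitrogen to nitrogen. C7-N4 rises to a double bond, and C5-N8 drops to a single bond. The reacting atoms form a ring of six atoms at the transition state.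

Now the reasoning from the structures alone. The forecaster pictured H7 moving like a hydride and H4 moving like a proton, both within that ring. The forecaster reasoned that breaking a bond from carbon to hydrogen would demand much reorganisation of charge, and it reasoned that the neighbouring amine nitrogen should ease that cost. From this weighing it guessed its barrier. The forecaster thought that conjugation won in one product would be offset by stabilisation given up in the other partner, so that the step should be close to thermoneutral. The forecaster argued that the two partners exchange bonds of the same types, so it expected a central transition state. For H7 it expected a place between the two carbons with both partial bonds stretched, and from that it guessed the length of C5-H7. For H4 it expected a tighter bridge between the two nitrogens, so that N8-H4 should be the shorter of the two forming bonds.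

Then the geometry of the saddle point. The optimised structure has C5-H7 measuring 1.32 Å at the transition state, beside H7-C7 measuring 1.44 Å. On the carbon side of the ring, the forecast of 1.35 Å for C5-H7 is 0.03 Å longer than the calculated value and counts as a hit. The nitrogen bridge shows N8-H4 measuring 1.37 Å and H4-N4 measuring 1.21 Å. The forecast of 1.25 Å for N8-H4 is 0.12 Å shorter than the calculated value and counts as a hit.

The next question is how far the bonds have come, and for that a convention is needed: bond orders are Wiberg bond orders in the IAO basis and charges are IAO charges, at B3LYP-D3(BJ)/def2-SVP. For the hydrogen between the carbons, C5-H7 has made 55% of its change in bond order at the transition state, and H7-C7 has made 58% of its change in bond order. For the hydrogen between the nitrogens, N8-H4 has made 40% of its change in bond order, and H4-N4 has made 41% of its change in bond order. Over the whole ring, on average the four forming and breaking bonds stand at 48% of their change in bond order. Regarding where the saddle point lies along the path, the blind forecast that the transition state would be central holds: the saddle point is central.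

What remains is the height of the climb. A word on bookkeeping: energies are given in electronic energy at M06-2X/def2-TZVP//B3LYP-D3(BJ)/def2-SVP in the gas phase, unless something else is named, and a barrier is counted from the separated molecules. Bending the two molecules into the shapes they have at the saddle point carries a price, and the electronic distortion energy of partner B at B3LYP-D3(BJ)/def2-SVP in the gas phase, 23.3 kcal/mol, is smaller than that of partner A, 47.2 kcal/mol. Set against that stands an electronic interaction energy of -34.1 kcal/mol between the two distorted partners at the transition state at B3LYP-D3(BJ)/def2-SVP in the gas phase. At the level of the geometry the calculation finds a barrier in electronic energy above the separated molecules at B3LYP-D3(BJ)/def2-SVP in the gas phase that comes to 36.5 kcal/mol. With the energies refined it arrives at a barrier in electronic energy above the separated molecules at M06-2X/def2-TZVP//B3LYP-D3(BJ)/def2-SVP in the gas phase that comes to 45.6 kcal/mol. For this quantity, the blind forecast of 33.0 kcal/mol for the barrier in electronic energy above the separated molecules at M06-2X/def2-TZVP//B3LYP-D3(BJ)/def2-SVP in the gas phase lies 12.6 kcal/mol under the calculated value.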